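Put yourself in the forecaster's chair. You can see the structures and which bonds change, and you can see no energy and no distance from any calculation. Here is what lay on the desk: `[C@:9](Oc1ccccc1)([O-:5])([NH2+:7][C@]1(C)[C@@H](C)N(c2cc3n(cc(C(=O)O)c(=O)c3cc2F)C2CC2)C1)OC(C)(C)C.[O:2]=[c:8]1[nH:3]cccc1>>c1(N2[C@H](C)[C@](C2)([NH:7][C@@:9]([OH:5])(Oc2ccccc2)OC(C)(C)C)C)cc2n(cc(c(c2cc1F)=O)C(O)=O)C1CC1.[OH:2][c:8]1[n:3]cccc1`. The step is a proton relay by way of 2-pyridone that turns a zwitterionic tetrahedral adduct into the neutral form.

Read the left side with me. N7 carries H7 and a positive formal charge, and O5 on C9 carries a negative one. The pyridone has H3 on its ring nitrogen N3, and O2 is the carbonyl oxygen on C8. On the right, O5 bears the former H3 and O2 bears the former H7, so two bonds form, O5-H3 and H7-O2, and two break, N7-H7 and N3-H3.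

What would a forecaster make of this? The forecaster reasoned that the bare alkoxide at O5 would be an extremely strong base. It reasoned that N7 would be a reasonably acidic ammonium centre. The forecaster thought that neutralising the two adjacent charges should release a great deal of energy. It concluded that such a release should keep the barrier down. And the two hydrogens? The forecaster argued that the alkoxide was the strongest driving force, so H3 should be substantially shifted toward O5 in the transition structure. H7 should stay mainly on N7, and it should be drawn toward O2 as that oxygen grew more negative. The contact from H7 to O2 should therefore be the longer of the two new links.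

Now the calculation. The neural network potential OrbMol v2 yielded structures and energies. Barriers count from the path's first minimum, as gas-phase electronic energy; in that minimum the molecules lie together as one complex.

How large is the barrier, then? The calculation arrives at a barrier that comes to 4.8 kcal/mol. The blind guess of 3.0 kcal/mol for the barrier proved 1.8 kcal/mol too low. Just one starting arrangement and conformer of the partners was followed.

Turn to the bonds that break. In the reactant you read an N7-H7 distance of 1.05 Å at the reactant end and an N3-H3 distance of 1.04 Å at the path's reactant end. N3-H3 in the transition state, 1.12 Å, is shorter than N7-H7, 1.34 Å. The Wiberg bond orders come from GFN2-xTB. The saddle point carries a bond order of 0.38 for N7-H7 at the transition state and a bond order of 0.66 for N3-H3. Beside them, the carbon-oxygen bonds at O5 and O2 stand at a bond order of 1.20 for C9-O5 and a bond order of 1.31 for O2-C8.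

What of the new bond at O5? The saddle point has a bond order of 0.23 for O5-H3. In the product you find O5-H3 measuring 1.00 Å at the path's end, and the computed saddle point shows O5-H3 of length 1.42 Å at the transition state. The forecast of 1.20 Å for O5-H3 came out 0.22 Å too short.

And the new bond at O2? Here the saddle point shows a bond order of 0.48 for H7-O2. The product has H7-O2 of length 0.99 Å at the product end of the path, set beside H7-O2 of length 1.17 Å in the transition structure. The forecast of 1.45 Å for H7-O2 was 0.28 Å too long. The potential was built to copy ωB97M-V with def2-TZVPD. The energy of the saddle point was lowered by three tenths of a kcal/mol, a correction fitted to DFT on steps of this kind. The electronic energies contain no zero-point energy, while a hydrogen moves in this step.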